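In `CC(C)[C:8](=[CH2:1])/[CH:4]=[CH:5]\[CH:10]=[CH:7]/[CH3:9]>>CC(C)/[C:8]([CH3:1])=[CH:4]/[CH:5]=[CH:10]\[CH:7]=[CH2:9]`, C1 is a methylene end bonded to C8, and C8 also carries the isopropyl group. At the other end of the chain, C9 is a methyl group on C7, and it holds the hydrogen H9 that has to travel. Reading the two sides against each other, the H9-C9 bond breaks and the H9-C1 bond forms. C8-C1 drops to a single bond, C5-C4 drops to a single bond and C7-C10 drops to a single bond. C9-C7 rises to a double bond, C10-C5 rises to a double bond and C4-C8 rises to a double bond. The isopropyl group stays on C8, and C1 ends up as a methyl group.

The step drawn here, read from left to right, is a [1,7]-sigmatropic hydrogen shift.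

What has to be known before anyone quotes a barrier for this step? Three things: which kind of energy is meant, where the count starts, and where the step ends. The ground has to be laid for all of them. What follows is electronic energy at ωB97M-V/def2-TZVP on geometries from B3LYP-D3(BJ)/def2-SVP in the gas phase wherever nothing else is named, with each barrier counted from the reactant at its lowest located minimum.

How high, then, does the saddle point stand? The calculation finds a barrier in electronic energy above the reactant at its lowest located minimum at ωB97M-V/def2-TZVP//B3LYP-D3(BJ)/def2-SVP in the gas phase that comes to 26.5 kcal/mol. That figure is bare electronic energy, and a sceptic asks at once what it leaves out.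

What happens once zero-point energy enters? The climb then stands as a barrier in electronic energy with zero-point energy above the reactant at its lowest located minimum at ωB97M-V/def2-TZVP//B3LYP-D3(BJ)/def2-SVP in the gas phase that comes to 24.2 kcal/mol. Enthalpy is the next term to test. Here the saddle point sits behind a barrier in enthalpy above the reactant at its lowest located minimum at ωB97M-V/def2-TZVP//B3LYP-D3(BJ)/def2-SVP in the gas phase that comes to 23.2 kcal/mol. Free energy comes next, and its treatment needs checking term by term. With harmonic modes the calculation reports a barrier in free energy (harmonic, 1 atm) above the reactant at its lowest located minimum at ωB97M-V/def2-TZVP//B3LYP-D3(BJ)/def2-SVP in the gas phase that comes to 25.9 kcal/mol. How much hangs on the low modes? Treated after Grimme, they leave a barrier in free energy (low modes after Grimme, 1 atm) above the reactant at its lowest located minimum at ωB97M-V/def2-TZVP//B3LYP-D3(BJ)/def2-SVP in the gas phase that comes to 25.4 kcal/mol.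

One term remains open. For a dissolved species, the standard state is the reference concentration at which its free energy is quoted. Does that choice move the figure for this step? With harmonic modes the answer is a barrier in free energy (harmonic, 1 M) above the reactant at its lowest located minimum at ωB97M-V/def2-TZVP//B3LYP-D3(BJ)/def2-SVP in the gas phase that comes to 25.9 kcal/mol. With the low modes after Grimme, the same question brings a barrier in free energy (low modes after Grimme, 1 M) above the reactant at its lowest located minimum at ωB97M-V/def2-TZVP//B3LYP-D3(BJ)/def2-SVP in the gas phase that comes to 25.4 kcal/mol.

From where is the count taken? Every barrier so far starts from the zero named at the outset. A careful reader will want one other figure as well. The calculation arrives at a barrier in electronic energy above the minimum at the reactant end of the path at ωB97M-V/def2-TZVP//B3LYP-D3(BJ)/def2-SVP in the gas phase that comes to 24.0 kcal/mol.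

Where, finally, does the step lead?

The path closes on a -0.1 kcal/mol reaction energy in electronic energy between the minima at the two ends of the path at B3LYP-D3(BJ)/def2-SVP in the gas phase. The step also shows a 0.5 kcal/mol reaction energy in electronic energy between the minima at the two ends of the path at ωB97M-V/def2-TZVP//B3LYP-D3(BJ)/def2-SVP in the gas phase.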